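`C[c:3]1[n:5][n:7][cH:10][n:8][n:11]1.C[CH:6]=[CH2:1]>>C[C@:3]12[N:5]=[N:7][C@H:10]([N:8]=[N:11]1)[CH2:1][C@@H:6]2C`

`C[c:3]1[n:5][n:7][cH:10][n:8][n:11]1.COC(=O)O[CH:6]=[CH2:1]>>COC(=O)O[C@@H:6]1[C@@:3]2(C)[N:5]=[N:7][C@H:10]([N:8]=[N:11]2)[CH2:1]1`

The pair shown is made of two reactions of a single class: each time, from left to right as drawn, a Diels-Alder reaction of an azine with an alkene or allene.

One swap separates the two drawings: the group on C6 is a methyl group in the methyl member and a methoxycarbonyloxy group in the methoxycarbonyloxy member. Left-hand side, each time: two separate molecules. One is the six-membered ring of C3, N5, N7, C10, N8 and N11, with a methyl group on C3 and a hydrogen on C10, the same molecule for the two members. The other is the alkene, its double bond between C6 and the methylene end C1. Right-hand side, each time: one bicyclic molecule. The new bonds are C3-C6 and C10-C1, and no link between atoms is gone. C6-C1 drops to a single bond. In the ring, C3-N5, C3-N11, N7-C10 and N8-C10 drop to single bonds, and N5-N7 and N11-N8 rise to double bonds. C3 and C10 are now bridgeheads, joined through three bridges: N5 and N7, N11 and N8, C6 and C1. The changed group sits directly on C6 on each side, so on an atom whose bonds change. In the methoxycarbonyloxy member, oxygen is the atom bonded to C6; the carbonyl carbon and the methoxy end lie further off.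

For both members the reaction energy is taken between the separate, relaxed molecules of the two sides, right-hand side less left-hand side; neither the kind of energy nor the medium changes: each number is an electronic reaction energy in the gas phase; the same structures, those optimised at B3LYP-D3(BJ)/def2-SVP, are used at both levels; reaction energies are ranked with their signs, the more negative being the lower, and not ranked at 1.0 kcal/mol or less apart.

At M06-2X/def2-TZVP the methyl member shows a reaction energy of -23.9 kcal/mol, the methoxycarbonyloxy member one of -21.8 kcal/mol, so that the methyl member lies 2.1 kcal/mol lower.

At ωB97M-V/def2-TZVP the reaction energy of the methyl member is -25.9 kcal/mol and that of the methoxycarbonyloxy member -24.6 kcal/mol; the difference comes to 1.3 kcal/mol, and the lower value belongs to the methyl member.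

On paper, the methoxycarbonyloxy member's reaction forwards and the methyl member's backwards add up to an exchange, whose energy is the methoxycarbonyloxy member's reaction energy less the methyl member's.

Between M06-2X/def2-TZVP and ωB97M-V/def2-TZVP the shifts in reaction energy are -2.0 kcal/mol for the methyl member, -2.8 kcal/mol for the methoxycarbonyloxy member; the difference between the two changes by 0.8 kcal/mol, from +2.1 kcal/mol to +1.3 kcal/mol.

From 277 reactions of this class 319 pairs were formed and counted: a pair's difference changes by a median of 0.3 kcal/mol, against 2.9 kcal/mol for a reaction energy alone, both as sizes; in eight pairs out of ten the change is 0.7 kcal/mol or less; a lower member can be named at M06-2X/def2-TZVP in 234 pairs: at ωB97M-V/def2-TZVP the same member is lower in 206, the other in none, and the call is too close in 28; this pair is one of the pairs counted for the class.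

If a pair is a new one of this class, the difference at ωB97M-V/def2-TZVP can be put equal to the one at M06-2X/def2-TZVP, a rule that is off by 0.7 kcal/mol or less eight times out of ten; of the 234 ranked pairs the ranking survives in 206; for a single reaction energy the median shift is 2.9 kcal/mol: at least twice a difference's 0.3 kcal/mol; whether either level is right in itself, these counts do not say.

For this pair the rule is off by 0.8 kcal/mol, a miss outside the 0.7 kcal/mol that covers eight pairs in ten; and the methyl member keeps the lower reaction energy from M06-2X/def2-TZVP to ωB97M-V/def2-TZVP.

How often such an estimate holds was counted on some computed cases of the class; for further cases it may hold less often.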